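The step under discussion is drawn as `C[C:7](=O)[O:2]/[CH:8]=[CH:4]\[CH:3]=[N:5]\c1ccc(C(F)(F)F)cc1>>C[C:7](=O)[N:5](c1ccc(C(F)(F)F)cc1)/[CH:3]=[CH:4]\[CH:8]=[O:2]`. On the left, C7 is the carbonyl carbon of an acetyl group, and that group sits on O2, the oxygen of an enol ester. O2 is joined in turn to C8, a carbon that carries one hydrogen. C8 is double-bonded to C4, C4 is singly bonded to C3, and C3 is the carbon of an imine. The imine nitrogen, N5, bears a phenyl ring with a trifluoromethyl group para to that nitrogen. No formal charge appears in either structure as drawn. The chain of O2, C8, C4, C3 and N5 links the oxygen that carries the acetyl group to the nitrogen that receives it, and as drawn O2 and C3 stand on the same side of the C4-C8 double bond.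

On the right, the acetyl group sits on N5, which now bears three carbon substituents: C7, C3 and the phenyl ring. N5 is thus an amide nitrogen, and C8 has become an aldehyde carbon. Set against each other, the two structures show the exchange of one single bond for another: N5-C7 forms and O2-C7 breaks. Along the chain, the double bonds change places. The phenyl ring with its trifluoromethyl group stays on N5, and the methyl group and carbonyl oxygen stay on C7, so none of their bonds is among those that change. The imine has become an enamide, and the enol ester an unsaturated aldehyde.

How high is the saddle point that separates these two structures? Energies are electronic, at B3LYP-D3(BJ)/def2-SVP; the barrier is counted from the minimum at the reactant end of the path; each number in a solvent rests on single points at the gas-phase geometries and is set against the gas phase; 0.5 kcal/mol or less counts as about the same. In the calculation, the passage of the acetyl group from O2 to N5 has a barrier of 9.5 kcal/mol in the gas phase. In the conductor-like model acetonitrile lowers the barrier by 1.0 kcal/mol and toluene lowers it by 0.5 kcal/mol: the second counts as about the same as in the gas phase. In SMD acetonitrile lowers the barrier by 0.9 kcal/mol and toluene lowers it by 0.4 kcal/mol: the second counts as about the same as in the gas phase. Which of the two continuum models is used, the conductor-like one or SMD, moves the barrier by no more than 0.5 kcal/mol for either solvent. By charge is meant the IAO charge. The labelled atoms are, as drawn, the carbonyl carbon C7, the ester oxygen O2, the chain carbons C8, C4 and C3, and the imine nitrogen N5: N5-C7 forms and O2-C7 breaks, while N5-C3 drops to a single bond, C3-C4 rises to a double bond, C4-C8 drops to a single bond and C8-O2 rises to a double bond. Signs aside, the labelled atoms bear about as much charge at the transition state as at the reactant end of the path. In every 100 steps computed alike whose labelled atoms bear about as much charge, signs aside, at the transition state, acetonitrile in the conductor-like model lowers the barrier in 47, raises it in 18 and leaves it about the same in 35: this step belongs to the 47 with the lower barrier; in SMD acetonitrile lowers this step's barrier.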